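Look at what is drawn: `C[C:8](C)=[N+:7]=[N-:1].Clc1ccc(C[C:2]#[CH:6])cc1>>C[C:8]1(C)[N:7]=[N:1][CH:6]=[C:2]1Cc1ccc(Cl)cc1`. On the left, C8 carries two methyl groups and is joined to N7, which is joined to the end nitrogen N1. In the alkyne, C6 is the terminal carbon with its hydrogen, and C2 carries a methylene group leading to a chlorinated benzene ring.

The step drawn here, read from left to right, is a 1,3-dipolar cycloaddition of a diazo compound to an alkyne.

What has to happen? Two bonds form, C8-C2 and N1-C6, and the product holds a five-membered ring.

How high should the climb be? The forecaster reasoned that the methylene group insulates the ring from the triple bond and leaves the alkyne unactivated. It thought the two methyl groups should raise the highest occupied orbital of the dipole and bring the barrier down somewhat. And the energy of the whole step? The forecaster reasoned that two strong sigma bonds would be gained for a weak pi bond of the alkyne. It thought the quaternary C8 would keep the product from tautomerising and would trim the energy released.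

To put numbers on all this, note that energies are given in electronic energy at ωB97M-V/def2-TZVP//B3LYP-D3(BJ)/def2-SVP in the gas phase and a barrier is counted from the separated molecules, unless something else is named. The calculation arrives at a barrier that comes to 12.9 kcal/mol above the separated molecules, in electronic energy at ωB97M-V/def2-TZVP//B3LYP-D3(BJ)/def2-SVP in the gas phase. The blind forecast of 16.0 kcal/mol for the barrier in electronic energy above the separated molecules at ωB97M-V/def2-TZVP//B3LYP-D3(BJ)/def2-SVP in the gas phase proved 3.1 kcal/mol too high.

What do the motions of the nuclei do to that figure? With zero-point energy you reach a barrier that comes to 14.1 kcal/mol above the separated molecules, in electronic energy with zero-point energy at ωB97M-V/def2-TZVP//B3LYP-D3(BJ)/def2-SVP in the gas phase. Thermal terms come next, and enthalpy shows a barrier that comes to 13.4 kcal/mol above the separated molecules, in enthalpy at ωB97M-V/def2-TZVP//B3LYP-D3(BJ)/def2-SVP in the gas phase. The harmonic treatment of free energy brings a barrier that comes to 26.8 kcal/mol above the separated molecules, in free energy (harmonic, 1 atm) at ωB97M-V/def2-TZVP//B3LYP-D3(BJ)/def2-SVP in the gas phase. Treating the low modes after Grimme leaves a barrier that comes to 27.8 kcal/mol above the separated molecules, in free energy (low modes after Grimme, 1 atm) at ωB97M-V/def2-TZVP//B3LYP-D3(BJ)/def2-SVP in the gas phase.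

What remains is the standard state. The standard state of a free energy is the reference concentration at which each dissolved molecule is counted, here a molar one in place of a pressure. On the molar scale you find a barrier that comes to 24.9 kcal/mol above the separated molecules, in free energy (harmonic, 1 M) at ωB97M-V/def2-TZVP//B3LYP-D3(BJ)/def2-SVP in the gas phase. The low modes after Grimme on that same scale give a barrier that comes to 25.9 kcal/mol above the separated molecules, in free energy (low modes after Grimme, 1 M) at ωB97M-V/def2-TZVP//B3LYP-D3(BJ)/def2-SVP in the gas phase.

Where does the step lead? The path ends on a reaction energy that comes to -54.3 kcal/mol between the minima at the two ends of the path, in electronic energy at ωB97M-V/def2-TZVP//B3LYP-D3(BJ)/def2-SVP in the gas phase. The geometry level reports a reaction energy that comes to -49.2 kcal/mol between the minima at the two ends of the path, in electronic energy at B3LYP-D3(BJ)/def2-SVP in the gas phase. The step also shows a reaction energy that comes to -60.8 kcal/mol between the separate, relaxed molecules of the two sides, in electronic energy at ωB97M-V/def2-TZVP//B3LYP-D3(BJ)/def2-SVP in the gas phase. The blind forecast of -44.0 kcal/mol for the reaction energy in electronic energy between the separate, relaxed molecules of the two sides at ωB97M-V/def2-TZVP//B3LYP-D3(BJ)/def2-SVP in the gas phase proved 16.8 kcal/mol too high.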